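What could a forecaster see here? It had the two structures, the bonds marked to change, the level, the medium and the question asked. What it could not see was any number of the calculation. With its labels, the step is drawn as `CCOc1cc[n:4]cc1.COC(=O)[CH2:5][Br:6]>>CCOc1cc[n+:4]([CH2:5]C(=O)OC)cc1.[Br-:6]`. The step drawn here, read from left to right, is a Menshutkin-type alkylation of an azine at nitrogen by an alkyl halide. Partner A is `CCOc1cc[n:4]cc1`, which bears N4, and partner B is `COC(=O)[CH2:5][Br:6]`, which bears C5 and Br6.

Partner A is a six-membered ring with one nitrogen, and an ethoxy group stands on the ring carbon across from that nitrogen. N4 is that ring nitrogen. C5 is a methylene carbon joined to Br6 and to the carbonyl carbon of a methyl ester group. N4-C5 forms and C5-Br6 breaks. In the product N4 carries a formal positive charge, and Br6 stands alone as bromide.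

What can be reasoned from this alone? The forecaster pictured N4 attacking C5 from the side opposite Br6. It reasoned that charge would separate into a cation and an anion. It argued that a polar medium should therefore stabilise the transition state relative to the neutral reactants. The ethoxy group was thought to feed electron density through the ring to N4, and that should lower the barrier. The forecaster judged the ester group on C5 to be the larger effect, since its carbonyl should stabilise the transition state. From these effects the forecaster inferred a barrier it could put a figure on, and it guessed a figure for each changing bond. The forecaster thought bromide a good leaving group. It expected partial bonds of comparable order at the transition state. It concluded that the transition state should be central.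

Each of these claims needs a number of its own, so the calculation comes next. How many stages does the path have, and what angle do the three reacting atoms make? Along the path the bonds change in one stage, and the optimised structure has an angle N4-C5-Br6 of 178° at the transition state.

How long are the two changing bonds? A length means little without a yardstick beside it, so each comes with its end of the path. For the new bond, the optimised structures have N4-C5 measuring 1.47 Å at the product end of the path and N4-C5 measuring 2.15 Å at the transition state. The forecast of 2.15 Å for N4-C5 is exactly the calculated value and counts as a hit.

And the bond that is being lost? The calculation sets C5-Br6 measuring 1.98 Å at the reactant end of the path beside C5-Br6 measuring 2.39 Å at the transition state. The forecast of 2.45 Å for C5-Br6 is 0.06 Å longer than the calculated value and counts as a hit.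

Lengths leave open how far each bond has come, and that question needs a measure of its own. Here, by bond order is meant the Wiberg bond order in the IAO basis, by charge the IAO charge, at B3LYP-D3(BJ)/ma-def2-SVP (with p functions on hydrogen). The optimised structure has a bond order of 0.31 for N4-C5 at the transition state and a bond order of 0.53 for C5-Br6. These two bond orders lie further apart than the forecaster expected. Set against the ends of the path, N4-C5 has covered 31% of the way to its product bond order, and C5-Br6 has covered 44% of the way to its product bond order. The two forming and breaking bonds have made 38% of their change in bond order on average. The blind forecast that the transition state would be central does not hold: the transition state is early.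

Which pair of frontier orbitals is the one to ask about? The gap from the HOMO of partner A to the LUMO of partner B at B3LYP-D3(BJ)/ma-def2-SVP (with p functions on hydrogen), 5.3 eV, is smaller than the gap from the HOMO of partner B to the LUMO of partner A at B3LYP-D3(BJ)/ma-def2-SVP (with p functions on hydrogen), 7.1 eV.

Energies come next, and their terms have to be fixed beforehand: unless something else is named, an energy here is an enthalpy at ωB97M-V/def2-TZVP on geometries from B3LYP-D3(BJ)/ma-def2-SVP (with p functions on hydrogen) in a conductor-like polarizable continuum model of acetonitrile, and a barrier is counted from the separated molecules; the geometries were optimised in that medium too. What does it cost to bring each partner into its shape at the saddle point? The electronic distortion energy of partner B at B3LYP-D3(BJ)/ma-def2-SVP (with p functions on hydrogen) in a conductor-like polarizable continuum model of acetonitrile, 17.8 kcal/mol, is larger than that of partner A, 1.4 kcal/mol. Against that cost stands an electronic interaction energy of -12.8 kcal/mol between the two distorted partners at the transition state at B3LYP-D3(BJ)/ma-def2-SVP (with p functions on hydrogen) in a conductor-like polarizable continuum model of acetonitrile.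

Where does the step end? The calculation places the two sides at a reaction energy of -18.0 kcal/mol in enthalpy between the separate, relaxed molecules of the two sides at ωB97M-V/def2-TZVP//B3LYP-D3(BJ)/ma-def2-SVP (with p functions on hydrogen) in a conductor-like polarizable continuum model of acetonitrile.

That leaves the height of the pass. The electronic energy gives a 6.3 kcal/mol barrier in electronic energy above the separated molecules at B3LYP-D3(BJ)/ma-def2-SVP (with p functions on hydrogen) in a conductor-like polarizable continuum model of acetonitrile. The figure that answers the question asked is a 13.5 kcal/mol barrier in enthalpy above the separated molecules at ωB97M-V/def2-TZVP//B3LYP-D3(BJ)/ma-def2-SVP (with p functions on hydrogen) in a conductor-like polarizable continuum model of acetonitrile. The blind forecast of 14.0 kcal/mol for the barrier in enthalpy above the separated molecules at ωB97M-V/def2-TZVP//B3LYP-D3(BJ)/ma-def2-SVP (with p functions on hydrogen) in a conductor-like polarizable continuum model of acetonitrile lies 0.5 kcal/mol over the calculated value and counts as a hit.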